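Notes on this one, starting from what sits on the reacting atoms as drawn: `CC(C)C[CH2:8][CH2:3][N+:7](C)(C)[O-:1]>>CC(C)C[CH:8]=[CH2:3].C[N:7](C)[OH:1]`. The step drawn here, read from left to right, is a Cope elimination. On the left stands one molecule, an amine oxide. N7 bears two methyl groups, O1 and C3, and has a formal positive charge. O1 is bonded to N7 alone and has a formal negative charge. C3 is a methylene carbon between N7 and C8. C8 is a methylene carbon too: it bears an isobutyl group and H8, the one hydrogen that moves. On the right stand two separate molecules. One is a terminal alkene with C3 as its methylene end. The other is a hydroxylamine with two methyl groups on N7. New on the product side is H8-O1. Gone are H8-C8 and C3-N7. H8 passes from C8 to O1. C8-C3 rises to a double bond. Both formal charges of the left side are gone on the right, where N7 is a neutral amine nitrogen and O1 is a hydroxyl oxygen. A reaction energy is the difference between the separate, relaxed molecules of the two sides; the energies are electronic, in the gas phase; both levels are run on one set of geometries, from B3LYP-D3(BJ)/def2-SVP. This step's reaction energy reads 5.8 kcal/mol at B3LYP-D3(BJ)/def2-SVP and 4.0 kcal/mol at B3LYP-D3(BJ)/def2-TZVP; the shift is -1.8 kcal/mol. Among the 61 steps counted for this class, the shift has its median at -3.0 kcal/mol; -4.3 kcal/mol to -2.0 kcal/mol holds eight of ten; this step, one of those counted, lies over that span. For a further step in this class, the class's rule gives that step's reaction energy at B3LYP-D3(BJ)/def2-TZVP as the one at B3LYP-D3(BJ)/def2-SVP less 3.0 kcal/mol, with a margin of 1.3 kcal/mol, as far as that span reaches from the median; such a margin covers the move from one level to the other and says nothing of the error left at the second. This step by the rule: 5.8 kcal/mol less 3.0 kcal/mol comes to 2.8 kcal/mol; at B3LYP-D3(BJ)/def2-TZVP the calculation gives 4.0 kcal/mol; the two values lie 1.2 kcal/mol apart, inside the margin; a step beyond the span's end nearer the median can still lie inside the margin, which is the span's longer side.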